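What do the drawn structures show before any energy is known? In the diene `[CH2:2]=[CH:8][C:7](=[CH2:9])OC(C)=O`, C7 carries an acetoxy group through its oxygen, and the chain runs C2, C8, C7, C9 with methylene groups at both ends. In the partner `O=C1[CH:3]=[CH:1]C(=O)O1`, the alkene carbons C1 and C3 each sit next to a carbonyl group of a five-membered anhydride ring. To reach `CC(=O)O[C:7]1=[CH:8][CH2:2][C@H:3]2C(=O)OC(=O)[C@H:1]2[CH2:9]1`, C2-C3 forms and C9-C1 forms. C2-C8 drops to a single bond, C7-C9 drops to a single bond, C3-C1 drops to a single bond, and C8-C7 rises to a double bond. The reacting atoms form a ring of six at the transition state, which is the exo one.

What would one say without a calculation? The forecaster reasoned that the oxygen on C7 feeds density into the diene while the carbonyl groups pull density out of the alkene. It reasoned that this pairing should ease the climb, although the acetoxy group was thought to be a weaker donor than an ether oxygen. The forecaster expected a strong release of energy from trading two pi bonds for two sigma bonds, and it thought that the fused rings would take some of it back.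

Which convention applies to the energies? Here the level is ωB97M-V/def2-TZVP//B3LYP-D3(BJ)/def2-SVP in the gas phase and the energies are given in electronic energy, unless something else is named; a barrier is counted from the separated molecules. For this saddle point the calculation finds a barrier of 11.8 kcal/mol in electronic energy above the separated molecules at ωB97M-V/def2-TZVP//B3LYP-D3(BJ)/def2-SVP in the gas phase. On the height of the climb, the blind forecast of 15.0 kcal/mol for the barrier in electronic energy above the separated molecules at ωB97M-V/def2-TZVP//B3LYP-D3(BJ)/def2-SVP in the gas phase came out 3.2 kcal/mol too high. The product side closes with a reaction energy in electronic energy between the separate, relaxed molecules of the two sides at ωB97M-V/def2-TZVP//B3LYP-D3(BJ)/def2-SVP in the gas phase that comes to -48.3 kcal/mol. The blind forecast of -36.0 kcal/mol for the reaction energy in electronic energy between the separate, relaxed molecules of the two sides at ωB97M-V/def2-TZVP//B3LYP-D3(BJ)/def2-SVP in the gas phase came out 12.3 kcal/mol too high.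

From where else can one count? The two partners form a complex, and from it the same saddle point has a barrier of 18.4 kcal/mol in electronic energy above the complex of the two partners at ωB97M-V/def2-TZVP//B3LYP-D3(BJ)/def2-SVP in the gas phase. What do other levels say on the same geometries? Side by side, the barrier in electronic energy above the separated molecules in the gas phase, always with the saddle point and the minima on both sides as optimised at B3LYP-D3(BJ)/def2-SVP, comes to 6.1 kcal/mol at B3LYP-D3(BJ)/def2-SVP, 8.9 kcal/mol at B3LYP-D3(BJ)/def2-TZVP, 8.3 kcal/mol at M06-2X/6-31G(d), 6.6 kcal/mol at PBE0-D3(BJ)/def2-TZVP and 11.8 kcal/mol at ωB97M-V/def2-TZVP. Does a medium matter? In the polar case, going from the gas phase to a conductor-like polarizable continuum model of acetonitrile at B3LYP-D3(BJ)/def2-SVP, in electronic energy, moves the barrier, counted from the separated molecules, by 0.6 kcal/mol, which counts as about the same. For the other medium, going from the gas phase to the SMD (solvation model based on density) continuum model of toluene at B3LYP-D3(BJ)/def2-SVP, in electronic energy, moves the barrier, counted from the separated molecules, by 0.3 kcal/mol, which counts as about the same.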